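The question is how high the barrier of the step `c1cc[n:9]cc1.CC(C)[S@@+:7](C)[CH3:5]>>c1cc[n+:9]([CH3:5])cc1.CC(C)[S:7]C` stands, how long the changing bonds are at the transition state, and where on the path that state lies.

The forecaster could see the structures, the bonds that change, the level and the medium, and it could see no number of the calculation. As drawn, from left to right, this step is a bimolecular transfer of an alkyl group from an onium salt to an azine. Partner A is `c1cc[n:9]cc1`, which bears N9, and partner B is `CC(C)[S+:7](C)[CH3:5]`, which bears C5 and S7. Partner A is a six-membered ring with one nitrogen atom. Partner B has a positively charged sulfur that bears two methyl groups and an isopropyl group. S7 carries the formal positive charge in partner B, and C5 is one of its methyl carbons. N9 bears the formal positive charge in the product. In the same step N9-C5 forms and C5-S7 breaks. The sulfur product is neutral.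

The forecaster pictured the nitrogen lone pair of partner A attacking C5 from the side opposite S7. It reasoned that the neutral sulfide would be a good leaving group. It judged partner A to be a moderate nucleophile with an open nitrogen. It thought a methyl carbon the most favourable kind of carbon for such an attack. From these points it concluded what the barrier above the complex should be. For the geometry, the forecaster assumed that nucleophile and leaving group would be of comparable strength. It expected the forming and breaking bonds to be fairly symmetric at the transition state. It expected C5-S7 to be stretched from its normal length. It expected N9-C5 to be somewhat longer than a finished carbon-nitrogen bond. The forecaster concluded that the transition state should stand centrally between reactant and product.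

What does the path look like? In the calculation, the path has a single stage, and the saddle point carries a single imaginary frequency of 528i cm-1.

Now the bond to nitrogen. The optimised structures have N9-C5 measuring 1.48 Å at the product end of the path and N9-C5 measuring 2.08 Å at the transition state. The forecast of 2.10 Å for N9-C5 is 0.02 Å longer than the calculated value and counts as a hit.

On the sulfur side, the structures have C5-S7 measuring 1.81 Å at the reactant end of the path and C5-S7 measuring 2.31 Å at the transition state. The forecast of 2.30 Å for C5-S7 is 0.01 Å shorter than the calculated value and counts as a hit.

How far have the two bonds come? By bond order is meant the Wiberg bond order in the IAO basis, by charge the IAO charge, at B3LYP-D3(BJ)/ma-def2-SVP (with p functions on hydrogen). The saddle point has an N9-C5 bond order of 0.37 at the transition state and a C5-S7 bond order of 0.51. N9-C5 has covered 38% of the way to its product bond order, and C5-S7 has covered 49% of the way to its product bond order. The two forming and breaking bonds have made 43% of their change in bond order on average. The blind forecast that the transition state would be central holds: the transition state is central.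

Where does the charge stand? For S7 the structures carry 0.70 e on S7 at the reactant end of the path and 0.31 e on S7 at the transition state. For N9 they carry -0.32 e on N9 at the reactant end of the path and -0.16 e on N9 at the transition state. For C5 they carry -0.48 e on C5 at the reactant end of the path and -0.28 e on C5 at the transition state. Between the two molecules, partner A has given up 0.30 e of charge at the transition state, and partner B has taken up 0.30 e of charge at the transition state. Turning to the orbitals, the gap from the HOMO of partner B to the LUMO of partner A at B3LYP-D3(BJ)/ma-def2-SVP (with p functions on hydrogen), 7.9 eV, is larger than the gap from the HOMO of partner A to the LUMO of partner B at B3LYP-D3(BJ)/ma-def2-SVP (with p functions on hydrogen), 7.1 eV.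

What remains is the energy. For the energies, barriers are counted from the complex of the two partners; the geometries were optimised in that medium too; unless something else is named they are given in enthalpy, in a conductor-like polarizable continuum model of acetonitrile, at ωB97M-V/def2-TZVP//B3LYP-D3(BJ)/ma-def2-SVP (with p functions on hydrogen). The step as a whole comes out with a -8.4 kcal/mol reaction energy in enthalpy between the minima at the two ends of the path at ωB97M-V/def2-TZVP//B3LYP-D3(BJ)/ma-def2-SVP (with p functions on hydrogen) in a conductor-like polarizable continuum model of acetonitrile. The electronic distortion energy of partner B at B3LYP-D3(BJ)/ma-def2-SVP (with p functions on hydrogen) in a conductor-like polarizable continuum model of acetonitrile, 27.0 kcal/mol, is larger than that of partner A, 0.3 kcal/mol. Against that distortion stands an electronic interaction energy of -10.0 kcal/mol between the two distorted partners at the transition state at B3LYP-D3(BJ)/ma-def2-SVP (with p functions on hydrogen) in a conductor-like polarizable continuum model of acetonitrile. The calculation gives a barrier in electronic energy above the separated molecules at B3LYP-D3(BJ)/ma-def2-SVP (with p functions on hydrogen) in a conductor-like polarizable continuum model of acetonitrile that comes to 17.4 kcal/mol. The figure the question asks for is a barrier in enthalpy above the complex of the two partners at ωB97M-V/def2-TZVP//B3LYP-D3(BJ)/ma-def2-SVP (with p functions on hydrogen) in a conductor-like polarizable continuum model of acetonitrile that comes to 24.5 kcal/mol. The blind forecast of 21.0 kcal/mol for the barrier in enthalpy above the complex of the two partners at ωB97M-V/def2-TZVP//B3LYP-D3(BJ)/ma-def2-SVP (with p functions on hydrogen) in a conductor-like polarizable continuum model of acetonitrile lies 3.5 kcal/mol under the calculated value.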